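Bonds to make and break in `C[N+:9](C)([O-:7])[CH2:6][C:1]#[C:5]c1cccc(F)c1>>C[N:9](C)[O:7][C:5](c1cccc(F)c1)=[C:1]=[CH2:6]`: C5-O7 forms, C6-N9 breaks.

As drawn, from left to right, this step is a [2,3] shift of propargylamine N-oxides to O-allenyl hydroxylamines.

Left side, atom by atom: a propargylamine oxide. N9 has four partners: two methyl groups, O7 and the methylene carbon C6. It bears a formal plus charge and O7 a formal minus charge, and the molecule as a whole is neutral. C6 is bonded to C1, and C1 is joined to C5 through a triple bond. C5 carries the aryl group, a phenyl ring with fluorine meta to the point of attachment.

Right side: an allenyl hydroxylamine, with no formal charges anywhere. N9 has three single bonds, to the two methyl carbons and to O7, and O7 has two, to N9 and to C5. C5 carries O7 and the aryl group and is doubly bonded to C1. C1 is doubly bonded to C6, which is a terminal methylene end with its two hydrogens.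

In the three-carbon chain, C1-C6 rises to a double bond, and C5-C1 is triple on the left and double on the right.

All energies are electronic energies in the gas phase; the geometries come from B3LYP-D3(BJ)/def2-SVP and stay the same at both levels; by reaction energy is meant the difference between the reactant and the product, each at its lowest located minimum.

This step's reaction energy reads -19.7 kcal/mol at B3LYP-D3(BJ)/def2-SVP and -13.6 kcal/mol at B3LYP-D3(BJ)/def2-TZVP: the reaction energy shifts by +6.1 kcal/mol.

Among the 36 steps counted for this class, shifts run from +4.1 kcal/mol to +6.2 kcal/mol in eight cases of ten, with a median of +4.8 kcal/mol; this step, one of those counted, lies inside that span.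

For a further step in this class, the class's rule gives that step's reaction energy at B3LYP-D3(BJ)/def2-TZVP as the one at B3LYP-D3(BJ)/def2-SVP plus 4.8 kcal/mol, allowing 1.4 kcal/mol, as far as that span reaches from the median; it is the shift's spread that the margin measures: how near either level comes to the true value is another matter.

On this step: -19.7 kcal/mol plus 4.8 kcal/mol gives -14.9 kcal/mol, against -13.6 kcal/mol at B3LYP-D3(BJ)/def2-TZVP, 1.3 kcal/mol away, inside the margin; taken over unchanged, the value at B3LYP-D3(BJ)/def2-SVP would lie 6.1 kcal/mol from the one at B3LYP-D3(BJ)/def2-TZVP.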